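Exam question: name the bonds that change in the reaction `OC[c:4]1nc[cH:7][n:5][n:2]1.CCOC(=O)C[C:9]#[CH:3]>>CCOC(=O)C[c:9]1[cH:7]cn[c:4](CO)[cH:3]1.[N:5]#[N:2]` and trace them along the path.

Answer: C4-C3 and C7-C9 form, and C4-N2 and N5-C7 break. The reactant `OC[c:4]1nc[cH:7][n:5][n:2]1` is a six-membered ring with three nitrogen atoms and a hydroxymethyl group. That group stands on C4, C7 carries a hydrogen, and two ring atoms separate these carbons on either side. N2 is bonded to C4, N5 is bonded to C7, and N2 and N5 are bonded to each other. The other reactant, `[CH:3]#[C:9]CC(=O)OCC`, has its triple bond between C3, which carries a hydrogen, and C9, which carries the methylene group of the ethyl ester. Once C4-N2 and N5-C7 are gone, N2 and N5 leave as `[N:5]#[N:2]`, and N2-N5 rises to a triple bond; over the whole step, C3-C9 drops from a triple bond to an aromatic bond of the new ring. In `CCOC(=O)C[c:9]1[cH:7]cn[c:4](CO)[cH:3]1`, C3 stands between C4, with the hydroxymethyl group, and C9, with the ester side chain. The remaining ring nitrogen stays bonded to C4, and the hydrogens on C3 and C7 stay in place. Neither the ester group nor the hydroxymethyl group holds a bond that changes.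

As drawn, from left to right, this step is a Diels-Alder reaction of a triazine or pyridazine with an alkyne in which dinitrogen leaves in the same kinetic step.

From the saddle point the path followed at this level leads down to the aromatic ring and dinitrogen; at the bicyclic adduct's geometry, far below the saddle point, it crosses a nearly flat shelf, falling only a little, without stopping at a minimum: on this path cycloaddition and loss of dinitrogen are one step.

Two conventions hold for what comes next. Unless something else is named, an energy here is an electronic energy at B3LYP-D3(BJ)/def2-SVP in the gas phase and a barrier is counted from the complex of the two partners. The bond orders are of Wiberg's kind, in the IAO basis.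

Where does the transition state lie? 15% of the stretch of the path in which the bonds change lies before the transition state. And how far have the bonds changed there? The four forming and breaking bonds have made 21% of their change in bond order at the transition state, on average: by that measure (under 40% early, over 60% late) it is early; where it lies on the way, in per cent of the stretch, is another measure.

How high does the transition state stand? The calculation gives a barrier of 27.7 kcal/mol above the complex of the two partners, in electronic energy at B3LYP-D3(BJ)/def2-SVP in the gas phase. Beside it stands a barrier of 27.6 kcal/mol above the complex of the two partners, in electronic energy at ωB97M-V/def2-TZVP//B3LYP-D3(BJ)/def2-SVP in the gas phase.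

Look at C4 and C7, the two carbons that carry all four changing bonds: once 15% of the stretch of the path in which the bonds change lies behind, the electronic energy at B3LYP-D3(BJ)/def2-SVP in the gas phase has come to 27.7 kcal/mol above the complex of the two partners; C4-C3 measures 2.10 Å (bond order 0.37), C7-C9 measures 2.21 Å (0.33), C4-N2 measures 1.39 Å (1.19), N5-C7 measures 1.38 Å (1.28).

Do C4-C3, C7-C9, C4-N2 and N5-C7 change together or one after the other? Along the path C4-C3 and C7-C9 change together, and along the path C4-N2 and N5-C7 change together. Between the two pairs, along the path C4-C3 changes before C4-N2, and along the path C7-C9 changes before N5-C7. C4-C3 is half changed at 25% of the stretch of the path in which the bonds change, and C4-N2 is half changed at 71% of that stretch. The path runs in two stages through a single transition state, with no minimum between them.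

Then look at C4-N2 and N5-C7: once 75% of the stretch of the path in which the bonds change lies behind, the electronic energy at B3LYP-D3(BJ)/def2-SVP in the gas phase has come to 22.0 kcal/mol below the complex of the two partners; C4-C3 measures 1.47 Å (bond order 1.09), C7-C9 measures 1.48 Å (1.08), C4-N2 measures 1.77 Å (0.59), N5-C7 measures 1.75 Å (0.63).

The path goes on beyond the point at 75% of that stretch: the energy there is still 67.7 kcal/mol above the minimum at the product end of the path. The path has a reaction energy of -89.7 kcal/mol between the minima at the two ends of the path, in electronic energy at B3LYP-D3(BJ)/def2-SVP in the gas phase.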